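In `COC[C:3](COC)=[S+:9][O-:4].C[C:6]#[C:8]Br>>COC[C:3]1(COC)[S:9][O:4][C:8](Br)=[C:6]1C`, two methoxymethyl groups sit on C3, a methyl group on C6 and a bromine atom on C8. As drawn, from left to right, this step is a 1,3-dipolar cycloaddition of a sulfine (a thiocarbonyl oxide) to an alkyne. On the left, `COC[C:3](COC)=[S+:9][O-:4]` is a chain of C3, S9 and O4, with a double bond C3-S9, a formal positive charge on S9 and a formal negative charge on O4. Its partner `C[C:6]#[C:8]Br` has a triple bond between C6 and C8. On the right stands one molecule, `COC[C:3]1(COC)[S:9][O:4][C:8](Br)=[C:6]1C`, which holds every atom of both reactants and carries no formal charge. Two bonds are new: C3-C6 joins the carbon end of the sulfine to the methyl-bearing alkyne carbon, and O4-C8 joins its oxygen end to the bromine-bearing alkyne carbon. No bond is gone outright. C3-S9 drops to a single bond, leaving C3 a quaternary carbon. C6-C8, triple on the left, is a double bond on the right. The ring as drawn has five members, and O4, a terminal oxygen on the left, is one of them, standing between S9 and C8. For both reaction energies the reactant side's energy is taken off the product side's: a difference between the separate, relaxed molecules of the two sides; the class is one in which two molecules become one; the level is B3LYP-D3(BJ)/def2-SVP in the gas phase, for geometries and harmonic frequencies too. A correction of +3.9 kcal/mol leads from this step's reaction energy of -67.5 kcal/mol in electronic energy to -63.6 kcal/mol with zero-point energy. Zero-point energy is what vibrations hold even at absolute zero; where two molecules join, part of their translation and rotation turns into new vibrations, which add to the product side's zero-point energy. For the 22,029 computed steps of whatever class in which two molecules become one, the largest with 28 non-hydrogen atoms, the corrections centre on a median of +4.5 kcal/mol, with four in five between +3.4 kcal/mol and +5.6 kcal/mol; without a class to go by, the estimate is the electronic reaction energy plus 4.5 kcal/mol, give or take 1.1 kcal/mol. That margin comes from the classes counted, most of them cycloadditions, and holds less often outside them. In this class by itself 679 steps are counted: a median correction of +4.3 kcal/mol, with four in five from +3.8 kcal/mol to +4.8 kcal/mol; this step lies inside that range. The class's rule gives a further step's reaction energy with zero-point energy as its electronic reaction energy plus 4.3 kcal/mol, give or take 0.5 kcal/mol, as far as that range reaches from the median; neither margin says how accurate a reaction energy is at this level: each measures the spread of the correction. On this step the coarser rule gives -63.0 kcal/mol against -63.6 kcal/mol computed: 0.6 kcal/mol apart, inside the coarser rule's margin of 1.1 kcal/mol. By the class's median, -67.5 kcal/mol plus 4.3 kcal/mol, the estimate for this step is -63.2 kcal/mol: a gap of 0.4 kcal/mol to the computed -63.6 kcal/mol, inside the class's margin of 0.5 kcal/mol; of the two the class's rule lands nearer. A basis as small as def2-SVP describes oxidised sulfur poorly. B3LYP-D3(BJ)/def2-SVP puts this step's electronic reaction energy too low: on the same geometries ωB97M-V/def2-TZVP gives -57.0 kcal/mol.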